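The forecaster's first thought on seeing the structures was that carbon monoxide would be pushed out of an open chain in a single motion. The starting material is `[H]/N=[CH:7]\[C:3](=[O:5])/[CH:6]=N/[H]`. Its carbonyl carbon C3 carries oxygen O5 and sits between two carbons, C6 and C7, and each of these is the carbon of an imine group. The products are `[C-:3]#[O+:5]` and `[H]/N=[CH:7]\[CH:6]=N\[H]`. Read off the drawings, C3-C6 breaks, C3-C7 breaks, and C6-C7 forms as the new bond that joins the two imine ends directly. The reacting atoms C3, C6 and C7 form a ring of three atoms at the transition state.

The forecaster reasoned that C6 and C7 start apart on opposite sides of the carbonyl carbon and would have to pinch toward each other while both old bonds stretch. It reasoned that the open-chain reactant would offer no stored energy to help the extrusion along, so the barrier should lie above what pericyclic reactions usually ask. The forecaster thought that the imine groups would stabilise the developing allyl-like character somewhat, a mistaken premise, since C6 and C7 are the imine carbons themselves and so are vinyl-like, not allyl-like. On the geometry, the forecaster expected both bonds to C3 to be stretched at the top of the hill. It reasoned that the two imine hydrogens are arranged unequally, so one breaking bond should be stretched further than the other, and it guessed C3-C6 as the longer of the pair. The forecaster pictured the carbon monoxide release and the closing motion each partly done, so the transition state would sit in the middle of the path.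

Now to the optimised structures, starting with the two bonds to the carbonyl carbon. In the starting material the calculation has a C3-C6 distance of 1.51 Å at the reactant end of the path and a C3-C7 distance of 1.51 Å. At the saddle point the geometry shows a C3-C6 distance of 1.44 Å at the transition state. On this bond, the forecast of 2.05 Å for C3-C6 was 0.61 Å too long. Its partner on the other side of C3 appears with a C3-C7 distance of 2.16 Å. The forecast of 1.85 Å for C3-C7 was 0.31 Å too short. The new bond stands at a C6-C7 distance of 1.76 Å, to be set beside a C6-C7 distance of 1.48 Å at the product end of the path.

Lengths are one way of looking at a bond, and bond orders are another. A word on definitions: the charges are IAO charges and the bond orders are of Wiberg's kind, in the IAO basis, at B3LYP-D3(BJ)/def2-SVP. For the two old bonds, the bond order of C3-C6 at the transition state, 1.08, is larger than that of C3-C7, 0.24. The bond between the imine carbons has a C6-C7 bond order of 0.55 at the transition state, and the carbonyl group has a C3-O5 bond order of 2.20. How far has each bond come? C3-C7 has covered 76% of the way to its product bond order, while C6-C7 has covered 52% of the way to its product bond order. For the remaining bond, C3-C6 has covered -10% of the way to its product bond order. As for the sequence of the two breaking bonds, along the path C3-C7 changes before C3-C6. The whole event still passes over one saddle point, and the path runs in one stage. The computed measure of evenness is a synchronicity of 0.37 at the transition state. Over the set of bonds, on average the three forming and breaking bonds stand at 39% of their change in bond order at the transition state. Where the saddle point lies on the path is the next question: the blind forecast that the transition state would be central does not hold: the transition state is early.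

What remains is the height of the hill a chemist has to pay for. For the energies, what follows is electronic energy at ωB97M-V/def2-TZVP on geometries from B3LYP-D3(BJ)/def2-SVP in the gas phase wherever nothing else is named, with each barrier counted from the minimum at the reactant end of the path. The two ends of the path are separated by a reaction energy of -1.0 kcal/mol in electronic energy between the minima at the two ends of the path at ωB97M-V/def2-TZVP//B3LYP-D3(BJ)/def2-SVP in the gas phase. The geometry method itself returns a barrier in electronic energy above the minimum at the reactant end of the path at B3LYP-D3(BJ)/def2-SVP in the gas phase that comes to 77.6 kcal/mol. A second functional supplies a barrier in electronic energy above the minimum at the reactant end of the path at M06-2X/def2-TZVP//B3LYP-D3(BJ)/def2-SVP in the gas phase that comes to 73.7 kcal/mol. The third one yields a barrier in electronic energy above the minimum at the reactant end of the path at ωB97M-V/def2-TZVP//B3LYP-D3(BJ)/def2-SVP in the gas phase that comes to 75.3 kcal/mol. Against that value, the blind forecast of 58.0 kcal/mol for the barrier in electronic energy above the minimum at the reactant end of the path at ωB97M-V/def2-TZVP//B3LYP-D3(BJ)/def2-SVP in the gas phase was 17.3 kcal/mol too low.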